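`CC(C)(c1ccccc1F)[C:1]#[CH:9].C[S:4][OH:5]`

Question: which bonds change in this step, what barrier does it have in two kinds of calculation, and what does that say for a next step of its class? C1 of the alkyne `CC(C)(c1ccccc1F)[C:1]#[CH:9]` carries a quaternary carbon with two methyl groups and a phenyl ring, and that ring has fluorine on the carbon next to the point of attachment. C9, the other alkyne carbon, is the terminal one and bears one hydrogen. In the sulfenic acid `C[S:4][OH:5]`, S4 bears a methyl group and O5, and O5 bears H5. The step as drawn is `CC(C)(c1ccccc1F)[C:1]#[CH:9].C[S:4][OH:5]>>CC(C)(c1ccccc1F)[C:1](=[CH2:9])[S@@:4](C)=[O:5]`. The step drawn here, read from left to right, is a syn addition of a sulfenic acid to an alkyne over five centres, giving the vinyl sulfoxide. Two bonds form and one breaks. O5-H5 breaks, and H5 goes to the terminal carbon, where C9-H5 forms. The sulfur of the acid attaches to the inner alkyne carbon, where C1-S4 forms. In the product `[CH2:9]=[C:1]([S@@:4](C)=[O:5])C(C)(C)c1ccccc1F`, C9-C1 is a double bond in place of the triple bond, with C9 a methylene end bearing H5 and its original hydrogen, and C1 bearing S4 beside the quaternary carbon. S4 now bears the methyl group, C1 and O5, its sulfur-oxygen bond is drawn double, and it is a stereocentre drawn with one configuration. On geometries from B3LYP-D3(BJ)/def2-SVP throughout: electronic energies in the gas phase, with barriers from the separated molecules. At B3LYP/def2-SVP this step's barrier is 15.2 kcal/mol, at B3LYP-D3(BJ)/def2-SVP 6.1 kcal/mol: a move by -9.1 kcal/mol. In its class 338 steps are computed alike, median move -6.4 kcal/mol; eight of ten are found in the span from -9.1 kcal/mol to -5.1 kcal/mol: this step lies at the lower edge of that span. For a next step computed alike, put the B3LYP-D3(BJ)/def2-SVP barrier at the B3LYP/def2-SVP barrier plus the class's median, allowance 2.7 kcal/mol: among the steps counted the allowance covered eight of ten or more. Left as it stands, this step's 15.2 kcal/mol at B3LYP/def2-SVP lies 9.1 kcal/mol from its barrier at B3LYP-D3(BJ)/def2-SVP; the sum with the median is 8.8 kcal/mol, 2.7 kcal/mol the distance left: within the allowance. This step is itself among the 338 steps counted.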